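Take the molecule at the reactant end of the path, where every bond stands as drawn. The reaction is `CO[C:8]1=[C:7](COC(C)=O)[C@H:1]2CC[C@@H:6]1[C:9]2=[O:3]>>CO[C:8]1=[CH:6]CC[CH:1]=[C:7]1COC(C)=O.[C-:9]#[O+:3]`. As drawn, from left to right, this step is a cheletropic loss of carbon monoxide from a cyclic ketone to a diene.

The reactant is a bridged ketone, and its labels make the connections plain. C1 and C6 are the two bridgehead carbons, and three bridges join them. The shortest is the carbonyl carbon C9 alone, which carries O3. A second bridge consists of two methylene carbons, which bear no label and no substituent. The third is C7-C8, the carbon-carbon double bond of the ring. C7 bears a methylene group that ends in the ester group, and C8 bears the methoxy group. Both substituents stay in place on the right-hand side of the reaction.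

Two bonds break, C1-C9 and C6-C9, and that frees C9 with O3 as carbon monoxide, drawn with a triple bond between those two atoms. The carbonyl bridge is the only part of the reactant that departs. What remains is a six-membered carbon ring, `CO[C:8]1=[CH:6]CC[CH:1]=[C:7]1COC(C)=O`. In it, C1-C7 rises to a double bond, C8-C6 rises to a double bond, and C7-C8 drops to a single bond. C1 and C6 each lose their link to C9, and each ends up in a double bond.

The drawing leaves the energetic questions open: how much the path costs, and where along it the highest point stands. Throughout, unless the sentence names something else, read every energy as electronic energy at B3LYP-D3(BJ)/def2-SVP in the gas phase and every barrier as measured from the minimum at the reactant end of the path. Here, by bond order is meant the Wiberg bond order in the IAO basis.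

Look at the two breaking bonds, C1-C9 and C6-C9: the point at 4% of the stretch of the path in which the bonds change has an electronic energy at B3LYP-D3(BJ)/def2-SVP in the gas phase of 8.9 kcal/mol above the minimum at the reactant end of the path, with 1.58 Å for C1-C9 (bond order 0.90), 1.70 Å for C6-C9 (0.81).

Now the top of the path, and the questions it raises. Where does the transition state lie? The transition state comes at 48% of the stretch of the path in which the bonds change. How far have the two breaking bonds gone by that point? The two breaking bonds have made 56% of their change in bond order at the transition state, on average: by that measure (under 40% early, over 60% late) it is central; where it lies on the way, in per cent of the stretch, is another measure. How high does the path reach there? The calculation assigns the transition state a 31.5 kcal/mol barrier above the minimum at the reactant end of the path, in electronic energy at B3LYP-D3(BJ)/def2-SVP in the gas phase, and beside it stands a 35.4 kcal/mol barrier above the minimum at the reactant end of the path, in electronic energy at ωB97M-V/def2-TZVP//B3LYP-D3(BJ)/def2-SVP in the gas phase. The path has a single stage.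

Look again at C1-C9 and C6-C9: the point at 49% of the stretch of the path in which the bonds change has an electronic energy at B3LYP-D3(BJ)/def2-SVP in the gas phase of 31.4 kcal/mol above the minimum at the reactant end of the path, with 2.03 Å for C1-C9 (bond order 0.43), 2.17 Å for C6-C9 (0.35).

At 49% of that stretch the path is not yet at its end: the energy there lies 27.5 kcal/mol above the minimum at the product end of the path. The step carries a reaction energy of 3.9 kcal/mol between the minima at the two ends of the path, in electronic energy at B3LYP-D3(BJ)/def2-SVP in the gas phase.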